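Two bonds are at stake in `CC[S@@:8](=O)[O:1][CH2:5][C:2]#[C:3]C#N>>CC[S@@:8](=O)(=[O:1])[C:3](C#N)=[C:2]=[CH2:5]`: C3-S8 has to be made and C5-O1 has to be broken. I read the rest off the drawing. O1 stays on S8 and leaves the methylene carbon C5. C3 carries the cyano group and ends up bonded to S8. The chain of C3, C2 and C5 holds a triple bond on the left and two adjacent double bonds on the right. So C3-C2 goes from triple to double, and C2-C5 rises to a double bond. O1-S8 rises to a double bond too. The step drawn here, read from left to right, is a [2,3] rearrangement of a propargyl sulfinate to an allenyl sulfone. At the saddle point the reacting atoms form a ring of five atoms.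

Now I fix where the structures come from. The saddle point and the minima on both sides were optimised at B3LYP-D3(BJ)/def2-SVP in gas phase. Every other level here is a single point on those structures. My questions are plain. If I keep the structures and swap the level, which way does the barrier shift, and by how much? And what barrier does each level give? Energies are given in electronic energy at B3LYP-D3(BJ)/def2-SVP in the gas phase and a barrier is counted from the reactant at its lowest located minimum, unless something else is named.

I take the shifts one level at a time. I start with the level closest in name. In electronic energy in the gas phase, the change from B3LYP-D3(BJ)/def2-SVP to B3LYP/def2-SVP//B3LYP-D3(BJ)/def2-SVP raises the barrier, counted from the reactant at its lowest located minimum, by 2.0 kcal/mol. Now only the basis set changes. In electronic energy in the gas phase, the change from B3LYP-D3(BJ)/def2-SVP to B3LYP-D3(BJ)/6-31G(d)//B3LYP-D3(BJ)/def2-SVP lowers the barrier, counted from the reactant at its lowest located minimum, by 2.8 kcal/mol. I go on to three further levels, one after another. In electronic energy in the gas phase, the change from B3LYP-D3(BJ)/def2-SVP to M06-2X/6-311+G(d,p)//B3LYP-D3(BJ)/def2-SVP raises the barrier, counted from the reactant at its lowest located minimum, by 1.2 kcal/mol. On to the second of the three. In electronic energy in the gas phase, the change from B3LYP-D3(BJ)/def2-SVP to PBE0-D3(BJ)/def2-TZVP//B3LYP-D3(BJ)/def2-SVP lowers the barrier, counted from the reactant at its lowest located minimum, by 11.6 kcal/mol. Now the third. In electronic energy in the gas phase, the change from B3LYP-D3(BJ)/def2-SVP to ωB97X-D/def2-SVP//B3LYP-D3(BJ)/def2-SVP moves the barrier, counted from the reactant at its lowest located minimum, by 0.1 kcal/mol: the two values count as about the same.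

Next I want the barriers themselves, in the same order of levels. Keeping the structures of the saddle point and of the minima on both sides as B3LYP-D3(BJ)/def2-SVP gave them, the barrier in electronic energy above the reactant at its lowest located minimum in the gas phase is 35.2 kcal/mol at B3LYP-D3(BJ)/def2-SVP, 37.2 kcal/mol at B3LYP/def2-SVP, 32.4 kcal/mol at B3LYP-D3(BJ)/6-31G(d), 36.4 kcal/mol at M06-2X/6-311+G(d,p), 23.6 kcal/mol at PBE0-D3(BJ)/def2-TZVP and 35.1 kcal/mol at ωB97X-D/def2-SVP.

One question is left. What sign and size does each level give the step from reactant to product? I begin with a reaction energy of 5.1 kcal/mol at B3LYP-D3(BJ)/def2-SVP in the gas phase, in electronic energy, between the reactant and the product, each at its lowest located minimum. Next comes a reaction energy of 7.3 kcal/mol at B3LYP/def2-SVP//B3LYP-D3(BJ)/def2-SVP in the gas phase, in electronic energy, between the reactant and the product, each at its lowest located minimum. Then I note a reaction energy of 0.2 kcal/mol at B3LYP-D3(BJ)/6-31G(d)//B3LYP-D3(BJ)/def2-SVP in the gas phase, in electronic energy, between the reactant and the product, each at its lowest located minimum. I write down a reaction energy of 4.3 kcal/mol at M06-2X/6-311+G(d,p)//B3LYP-D3(BJ)/def2-SVP in the gas phase, in electronic energy, between the reactant and the product, each at its lowest located minimum. I add a reaction energy of -13.6 kcal/mol at PBE0-D3(BJ)/def2-TZVP//B3LYP-D3(BJ)/def2-SVP in the gas phase, in electronic energy, between the reactant and the product, each at its lowest located minimum. I end on a reaction energy of 3.0 kcal/mol at ωB97X-D/def2-SVP//B3LYP-D3(BJ)/def2-SVP in the gas phase, in electronic energy, between the reactant and the product, each at its lowest located minimum. Outside that comparison, ωB97M-V/def2-TZVP, which benchmarks usually find more accurate, gives this step a barrier of 28.0 kcal/mol and a reaction energy of -10.8 kcal/mol on the same geometries. In electronic energy the step is therefore downhill, not uphill.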